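`CCC(=O)[C@:1]1(C)[CH:9]=[CH:7][CH2:2][S:5]1(=O)=O`

Both reactions start from a five-membered ring that holds a sulfonyl sulfur and one carbon-carbon double bond. In both, S5 sits between C1 and C2, C1 carries a methyl group and C2 is a methylene carbon. In both, C1-S5 and C2-S5 break in the same step and sulfur dioxide leaves. C1-C9 rises to a double bond, C7-C2 rises to a double bond and C9-C7 drops to a single bond, which leaves an open-chain diene.

The one change is the other group on C1: a propanoyl group in `CCC(=O)[C@:1]1(C)[CH:9]=[CH:7][CH2:2][S:5]1(=O)=O`, an isobutyl group in `CC(C)C[C@@:1]1(C)[CH:9]=[CH:7][CH2:2][S:5]1(=O)=O`. That group sits directly on a reacting atom. C1 is bonded to S5, and C1-S5 breaks.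

Open questions for later me: what does this swap do to the barrier? Does it touch only C1-S5, the bond at its own carbon, or does it reach C2-S5 on the other side of the sulfur? How evenly do the two bonds go, and where does the step end?

Energies first: barriers are counted from the reactant at its lowest located minimum; unless something else is named they are given in electronic energy, in the gas phase, at ωB97M-V/def2-TZVP//B3LYP-D3(BJ)/def2-SVP. For this pair, going from the isobutyl member to the propanoyl member lowers the barrier in electronic energy above the reactant at its lowest located minimum at ωB97M-V/def2-TZVP//B3LYP-D3(BJ)/def2-SVP in the gas phase by 2.3 kcal/mol, from 36.0 kcal/mol to 33.7 kcal/mol.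

Now the transition states, one bond at a time; bond orders are Wiberg bond orders in the IAO basis, at B3LYP-D3(BJ)/def2-SVP. Start with C1-S5, the bond on the carbon that carries the varied group. In the calculation, the two members are about the same in the mean share of their change in bond order that the two breaking bonds have made and the share of its change in bond order that C1-S5 has made, all at the transition state. Then C2-S5, on the methylene side of the sulfur. The share of its change in bond order that C2-S5 has made at the transition state of the propanoyl member, 51%, is larger than that at the transition state of the isobutyl member, 45%. Within the isobutyl member, at the transition state of the isobutyl member, C2-S5 is less advanced than C1-S5.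

How evenly do the two bonds change? The synchronicity at the transition state of the isobutyl member, 0.79, is smaller than that at the transition state of the propanoyl member, 0.88. And where on the path does the saddle point sit? The transition state is central in both members.

Now the end of the step, with the diene and sulfur dioxide apart: the reaction energy in electronic energy between the separate, relaxed molecules of the two sides at ωB97M-V/def2-TZVP//B3LYP-D3(BJ)/def2-SVP in the gas phase for the isobutyl member, 15.9 kcal/mol, is higher than that for the propanoyl member, 13.8 kcal/mol.

For the same pair, one last barrier comparison from the calculation: the barrier in electronic energy above the reactant at its lowest located minimum at B3LYP-D3(BJ)/def2-SVP in the gas phase for the isobutyl member, 22.5 kcal/mol, is higher than that for the propanoyl member, 19.3 kcal/mol.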